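How much does it cost to carry one hydrogen from carbon over to oxygen while two sulfur atoms part company? Start from the drawing, and keep your eye on the labels: `CC[CH2:3][S:8][S@:4](C(C)C)=[O:6]>>CC[CH:3]=[S:8].CC(C)[S:4][OH:6]`. The step drawn here, read from left to right, is a syn elimination of a thiosulfinate over five centres, giving a thiocarbonyl compound and a sulfenic acid.

What sits around the reacting atoms? C3 carries an ethyl group, H3 and S8. S8 is bonded to S4, and S4 carries an isopropyl group and O6. Now read off what has to change. H3-C3 breaks, S8-S4 breaks and H3-O6 forms. Compare the two sides and you also see that C3-S8 rises to a double bond, while S4-O6 drops to a single bond.

So what does the saddle point look like? The reacting atoms H3, C3, S8, S4 and O6 form a ring of five atoms there. How is H3 placed relative to S4, looking along C3-S8? The optimised structure has an angle H3-C3-S8-S4 of -3° at the transition state.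

How stretched are the bonds that must go? You begin with H3-C3 at 1.10 Å at the reactant end of the path and S8-S4 at 2.23 Å. At the saddle point you find H3-O6 at 1.21 Å and H3-C3 at 1.39 Å and S8-S4 at 2.59 Å at the transition state. The new bond to hydrogen ends up with H3-O6 at 0.98 Å at the product end of the path.

Lengths alone leave open how far each bond has come, so turn to bond orders: the bond orders are of Wiberg's kind, in the IAO basis and the charges are IAO charges, at B3LYP-D3(BJ)/def2-SVP. Does the hydrogen leave carbon and reach oxygen as one motion? Along the path H3-C3 and H3-O6 change together, and H3-C3 and H3-O6 are about equally far along at the transition state. In figures, H3-O6 has covered 56% of the way to its product bond order at the transition state, and H3-C3 has covered 58% of the way to its product bond order. What about the sulfur pair? S8-S4 has covered 51% of the way to its product bond order.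

Where on the path does this point lie? On average the three forming and breaking bonds stand at 55% of their change in bond order, and the saddle point is central. Is there any stop on the way? The path has a single stage.

Now for the price. For the energies, unless the sentence names something else, read every energy as enthalpy at ωB97X-D/def2-SVP on geometries from B3LYP-D3(BJ)/def2-SVP in the gas phase and every barrier as measured from the reactant at its lowest located minimum. The calculation gives a barrier of 17.1 kcal/mol in enthalpy above the reactant at its lowest located minimum at ωB97X-D/def2-SVP//B3LYP-D3(BJ)/def2-SVP in the gas phase. And where does the step end? You arrive at a reaction energy of 12.8 kcal/mol in enthalpy between the separate, relaxed molecules of the two sides at ωB97X-D/def2-SVP//B3LYP-D3(BJ)/def2-SVP in the gas phase.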